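`CCC[CH-:9][S@@+:1](C)[C:8](C)(C)[CH3:2]>>CCC[CH2:9][S:1]C.C[C:8](C)=[CH2:2]`

`COC(=O)C[CH-:9][S@@+:1](C)[C:8](C)(C)[CH3:2]>>COC(=O)C[CH2:9][S:1]C.C[C:8](C)=[CH2:2]`

The pair shown is made of two reactions of a single class: each time, from left to right as drawn, an alpha',beta elimination of a free sulfonium ylide over five centres, the ylide carbon taking the beta hydrogen, giving an alkene and a sulfide.

The single change lies on C9: the propyl member carries a propyl group there, and the (methoxycarbonyl)methyl member carries a methylene joined to a methyl ester. On the left-hand side of each reaction stands one molecule, a sulfonium ylide. Its C9 bears a negative charge and one hydrogen, and it is bonded to S1, which bears a positive charge. S1 also holds a methyl group and a tert-butyl group, joined through C8. C2 is one of the three methyl carbons on C8, and H2 is one of the hydrogens on C2. The right-hand side holds two neutral molecules, a sulfide and an alkene. Both members make the same changes. The H2-C9 bond forms, while H2-C2 and C8-S1 break. C2-C8 rises to a double bond, which is the double bond of the alkene. The changed group is bonded to C9 on both sides, so it sits directly on an atom whose bonds change. In the sulfide, that carbon stays bonded to S1 and now carries H2 as well. The ester carbonyl of the (methoxycarbonyl)methyl member stands one carbon further off from C9. The alkene carries no part of the changed group.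

The four numbers rest on the structures optimised at B3LYP-D3(BJ)/def2-SVP, on which the harmonic frequencies are computed at the same level; lower means more negative or less positive, and a lower member is named only where the two differ by more than 1.0 kcal/mol; only the kind of energy changes; level and medium stay B3LYP-D3(BJ)/def2-SVP and the gas phase; both reaction energies are defined alike: the difference between the separate, relaxed molecules of the two sides, with the left-hand side subtracted; each free energy is that of ideal gases at 1 atm and 298.15 K; one molecule ends as two in both reactions: translation and rotation are gained at the cost of vibration, a gain of entropy that the free energy counts and the electronic energy does not.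

In electronic energy, -32.8 kcal/mol is computed as the reaction energy of the propyl member, -29.9 kcal/mol as that of the (methoxycarbonyl)methyl member; the difference comes to 2.9 kcal/mol, and the lower value belongs to the propyl member.

Taken in free energy, the reaction energy is -46.1 kcal/mol in the propyl member's case and -42.9 kcal/mol in the (methoxycarbonyl)methyl member's: the propyl member is lower in reaction energy by 3.2 kcal/mol.

On paper, the (methoxycarbonyl)methyl member's reaction forwards and the propyl member's backwards add up to an exchange, whose energy is the (methoxycarbonyl)methyl member's reaction energy less the propyl member's.

On going from electronic energy to free energy the reaction energy of the propyl member shifts by -13.3 kcal/mol, the one of the (methoxycarbonyl)methyl member by -13.0 kcal/mol; the difference between the two changes by 0.3 kcal/mol, from +2.9 kcal/mol to +3.2 kcal/mol.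

Within the class (45 counted pairs from 38 reactions), 0.4 kcal/mol is the median size of a difference's change, 13.4 kcal/mol that of a reaction energy's shift; in eight pairs out of ten the change is 0.9 kcal/mol or less; 33 pairs can be ranked in electronic energy, and in free energy the ranking is unchanged in 31, reversed in none and lost, as too close, in 2; the pairs counted for the class include this pair.

If a further pair from the class is to be judged, the difference in electronic energy is kept as the estimate in free energy, with 0.9 kcal/mol either way covering eight cases out of ten; the lower member stays the lower in 31 of 33 pairs that can be ranked; one reaction energy alone shifts by 13.4 kcal/mol in the median, at least double the 0.4 kcal/mol of a difference; the counts compare one setting with the other and give no verdict on the harmonic treatment.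

This pair: a change of 0.3 kcal/mol in the difference, within the 0.9 kcal/mol that covers eight pairs in ten; the propyl member stays the lower member, in electronic energy and in free energy.

How often such an estimate holds was counted on some computed cases of the class; for further cases it may hold less often.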